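Here is the problem as it is set. Two molecules combine in a single step: `N[CH:7]=[CH2:9].[H]/N=[CH:1]\C(=C)C=O>>[H]/N=[C:1](/C(=C)C=O)[CH:7](N)[CH3:9]`. How high is the barrier, and how long are C9-H1, C7-C1 and C1-H1 at the transition state? For the convention of the answer, the level is B3LYP-D3/TZVP in the gas phase and the energies are given in electronic energy, unless something else is named; a barrier is counted from the separate reactants, each as the data set optimised it on its own. The saddle point and the energies, at B3LYP-D3/TZVP, come from the RGD1 data set, which assigned the saddle point to this reaction with a trained classifier and reports no path followed from it at a DFT level; ours, on the data set's geometries, are the bond orders and charges, at B3LYP-D3(BJ)/def2-SVP.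

Now the solution, and you begin with the drawings alone. What does each reactant bring? One is `[CH2:9]=[CH:7]N`, where C7 bears the amino group and C9 is the methylene end of the double bond. The other is `[H]/N=[CH:1]\C(=C)C=O`, where C1 is the imine carbon and carries H1. Compare that with the product `[H]/N=[C:1](/C(=C)C=O)[CH:7]([CH3:9])N`. Which bonds differ between the two drawings? C7-C1 forms. C9-H1 forms. C1-H1 breaks. C7-C9 drops to a single bond. Count the reacting atoms: C1, H1, C9 and C7 make a ring of four atoms at the transition state.

What would you say about such a ring with no computer at hand? The forecaster reasoned that moving a hydrogen between two carbons inside a four-membered ring should be costly, with compressed angles and poor overlap expected. It reasoned that the amino group would push electron density toward C9, so that its help should be small where C7 makes the new bond. The forecaster thought that the conjugated aldehyde fragment would make C1 ready to accept C7, but that it would also make C1 reluctant to give up H1. From these opposing demands the forecaster expected a late, tight transition state, with C1-H1 expected to be well stretched and C7-C1 expected to be still long.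

How high is the climb, then? The calculation gives a 72.4 kcal/mol barrier in electronic energy at B3LYP-D3/TZVP in the gas phase (above the separate reactants, each as the data set optimised it on its own). On the barrier: the blind forecast of 47.0 kcal/mol for the barrier in electronic energy at B3LYP-D3/TZVP in the gas phase (above the separate reactants, each as the data set optimised it on its own) lies 25.4 kcal/mol under the calculated value.

What lies on the other side? For the balance of the two sides the calculation gives a reaction energy in electronic energy at B3LYP-D3/TZVP in the gas phase (between the molecules of the two sides, each as the data set optimised it on its own) that comes to -21.1 kcal/mol. For the way back it gives a 93.4 kcal/mol reverse barrier in electronic energy at B3LYP-D3/TZVP in the gas phase (above the product as the data set optimised it on its own).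

Now the geometry of the four-membered ring. The calculated saddle point has C9-H1 at 1.62 Å and C7-C1 at 1.79 Å and C1-H1 at 1.22 Å at the transition state. On the new carbon-carbon bond: the forecast of 2.12 Å for C7-C1 is 0.33 Å longer than the calculated value. On the bond from the imine carbon to its hydrogen: the forecast of 1.42 Å for C1-H1 is 0.20 Å longer than the calculated value.

How far has each bond changed in that one picture? You need a measure for that: charges are IAO charges and bond orders are Wiberg bond orders in the IAO basis, at B3LYP-D3(BJ)/def2-SVP on the data set's geometries. On the carbon-carbon bond and the old bond to hydrogen: C7-C1 stands at 68% of its change in bond order at the transition state, and C1-H1 stands at 32% of its change in bond order. For the new bond to hydrogen, C9-H1 stands at 28% of its change in bond order. Setting the two bonds to hydrogen side by side, C1-H1 and C9-H1 are about equally far along at the transition state. And the former double bond? The calculation gives a C7-C9 bond order of 1.16 at the transition state. Where does the charge sit in the ring? The calculation puts 0.14 e on H1 and -0.24 e on C9. As for the position of the whole picture, on average the three forming and breaking bonds stand at 42% of their change in bond order, and the saddle point is central. By that average, it lies earlier than the late transition state the forecaster expected.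

Answer: a barrier of 72.4 kcal/mol in electronic energy at B3LYP-D3/TZVP in the gas phase (above the separate reactants, each as the data set optimised it on its own); C9-H1 at 1.62 Å and C7-C1 at 1.79 Å and C1-H1 at 1.22 Å at the transition state.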